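I start with the groups on the reacting atoms. In `FC(F)(F)O[c:2]1nc[cH:6][n:4][n:1]1` the ring has six atoms, three of them nitrogen. The trifluoromethoxy group sits on C2, and C2 is bonded to N1. C6 carries a hydrogen and is bonded to N4. N1 and N4 are bonded to each other. In `Clc1ccc(C[C:9]#[CH:3])cc1` the alkyne end C3 carries a hydrogen. C9 carries a methylene group, and that methylene links it to a chlorophenyl ring.

Now I write the whole change down: `FC(F)(F)O[c:2]1nc[cH:6][n:4][n:1]1.Clc1ccc(C[C:9]#[CH:3])cc1>>FC(F)(F)O[c:2]1nc[cH:6][c:9](Cc2ccc(Cl)cc2)[cH:3]1.[N:4]#[N:1]`. I read the bonds off it. C2-C3 forms. C6-C9 forms. C2-N1 breaks. N4-C6 breaks. That makes two new bonds and two lost ones. N1 and N4 leave as `N#N`. The new ring in `FC(F)(F)O[c:2]1[cH:3][c:9](Cc2ccc(Cl)cc2)[cH:6]cn1` has six atoms, one of them nitrogen, and it keeps the trifluoromethoxy group on C2.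

As drawn, from left to right, this step is a Diels-Alder reaction of a triazine or pyridazine with an alkyne in which dinitrogen leaves in the same kinetic step. From the saddle point the path followed at this level leads down to the aromatic ring and dinitrogen; at the bicyclic adduct's geometry, far below the saddle point, it crosses a nearly flat shelf, falling only a little, without stopping at a minimum: on this path cycloaddition and loss of dinitrogen are one step.

I settle the geometry next. The saddle point and the minima on both sides were optimised at B3LYP-D3(BJ)/def2-SVP. Every other level here is a single point on those geometries. Three questions are open. How high is the barrier at the geometry's own level? What does a change of basis set give? What does a change to M06-2X/6-311+G(d,p) give?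

For the energies, unless something else is named, barriers are counted from the separated molecules and given in electronic energy, in the gas phase, at B3LYP-D3(BJ)/def2-SVP.

I begin at the geometry's own level. The calculation gives a 17.7 kcal/mol barrier at B3LYP-D3(BJ)/def2-SVP in the gas phase, in electronic energy, above the separated molecules. For the step as a whole I write down a reaction energy of -101.6 kcal/mol at B3LYP-D3(BJ)/def2-SVP in the gas phase, in electronic energy, between the separate, relaxed molecules of the two sides.

Now I keep B3LYP-D3(BJ) and change the basis set. On the same saddle point I get a 15.9 kcal/mol barrier at B3LYP-D3(BJ)/6-31G(d)//B3LYP-D3(BJ)/def2-SVP in the gas phase, in electronic energy, above the separated molecules. For the two sides I get a reaction energy of -102.1 kcal/mol at B3LYP-D3(BJ)/6-31G(d)//B3LYP-D3(BJ)/def2-SVP in the gas phase, in electronic energy, between the separate, relaxed molecules of the two sides. I note the shift against the geometry's own level: in electronic energy in the gas phase, the change from B3LYP-D3(BJ)/def2-SVP to B3LYP-D3(BJ)/6-31G(d)//B3LYP-D3(BJ)/def2-SVP lowers the barrier, counted from the separated molecules, by 1.8 kcal/mol.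

One level remains, with its own functional and its own basis set. Here the computed step has a 19.6 kcal/mol barrier at M06-2X/6-311+G(d,p)//B3LYP-D3(BJ)/def2-SVP in the gas phase, in electronic energy, above the separated molecules. Its two sides stand apart by a reaction energy of -103.2 kcal/mol at M06-2X/6-311+G(d,p)//B3LYP-D3(BJ)/def2-SVP in the gas phase, in electronic energy, between the separate, relaxed molecules of the two sides. I close with the shift for this level: in electronic energy in the gas phase, the change from B3LYP-D3(BJ)/def2-SVP to M06-2X/6-311+G(d,p)//B3LYP-D3(BJ)/def2-SVP raises the barrier, counted from the separated molecules, by 1.9 kcal/mol.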